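Faced with `COC[NH2+:6][BH3-:1].C[C:9](CCC#N)=[O:3]>>COC[NH:6][BH2:1].C[C@@H:9](CCC#N)[OH:3]`, the forecaster pictured H1 passing from B1 to C9 and H6 passing from N6 to O3.

The step drawn here, read from left to right, is a transfer of two hydrogens from an amine borane to a carbonyl group.

Partner A is `[BH3-:1][NH2+:6]COC`, which bears B1, H6, N6 and H1, and partner B is `C[C:9](=[O:3])CCC#N`, which bears O3 and C9.

What can be read off the structures as drawn? Six atoms take part: B1, H6, O3, N6, H1 and C9. In partner A, B1 and N6 are joined, with a formal negative charge on B1 and a formal positive charge on N6. B1 bears H1, N6 bears H6, and a methoxymethyl group stands on N6. In partner B, C9 is double bonded to O3 and bears a methyl group and a chain of two methylene groups that ends in the cyano group. As drawn, H6-O3 and H1-C9 form, and H6-N6 and B1-H1 break. On the product side, C9 is a stereocentre bearing the former H1, and O3 bears the former H6.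

What might someone with only these structures conclude? The forecaster reasoned that the two transfers would reinforce each other through the boron-nitrogen bond and the carbon-oxygen bond. It expected no charged intermediate on the path. The forecaster judged that the substituents would not do much to the barrier. The forecaster expected the hydride transfer to lead and the proton to lag until O3 had taken on alkoxide character. It reasoned that the two forming bonds would have close lengths at the transition state, with H6-O3 a shade the longer. The transition state should be central.

Now to the calculation, and first to the shape of the path. Is there one saddle point on the way from left to right? The path has a single stage, and the saddle point has a single imaginary frequency of 590i cm-1.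

Which motions make up that mode? Of the stretching of the four forming and breaking bonds in the imaginary mode, H6-O3 makes up 34%, and of the stretching of the four forming and breaking bonds in the imaginary mode, H1-C9 makes up 32%. For the two bonds that break, of the stretching of the four forming and breaking bonds in the imaginary mode, H6-N6 makes up 19%, and of the stretching of the four forming and breaking bonds in the imaginary mode, B1-H1 makes up 15%.

How high is the climb to this saddle point? Here the level is ωB97M-V/def2-TZVP//B3LYP-D3(BJ)/def2-SVP in the gas phase, energies are told in electronic energy and a barrier is measured from the complex of the two partners, save where something else is named. In the calculation, with the saddle point and the minima on both sides kept as optimised at B3LYP-D3(BJ)/def2-SVP, the barrier in electronic energy above the complex of the two partners in the gas phase comes to 12.9 kcal/mol at B3LYP-D3(BJ)/def2-SVP, 15.4 kcal/mol at B3LYP-D3(BJ)/6-31G(d), 14.9 kcal/mol at M06-2X/def2-TZVP, 15.8 kcal/mol at ωB97X-D/6-311+G(d,p) and 17.2 kcal/mol at ωB97M-V/def2-TZVP. The blind forecast of 24.0 kcal/mol for the barrier in electronic energy above the complex of the two partners at ωB97M-V/def2-TZVP//B3LYP-D3(BJ)/def2-SVP in the gas phase came out 6.8 kcal/mol too high.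

What lies at the other end of the path? The calculation arrives at a -12.9 kcal/mol reaction energy in electronic energy between the minima at the two ends of the path at ωB97M-V/def2-TZVP//B3LYP-D3(BJ)/def2-SVP in the gas phase.

How long are the new bonds at the saddle point? Take the bond that H1 makes to carbon. The optimised structures have H1-C9 measuring 1.11 Å at the product end of the path and H1-C9 measuring 1.34 Å at the transition state. The forecast of 1.45 Å for H1-C9 came out 0.11 Å too long.

The bond that H6 makes to oxygen comes next. Here the calculation has H6-O3 measuring 0.97 Å at the product end of the path and H6-O3 measuring 1.38 Å at the transition state. The forecast of 1.48 Å for H6-O3 came out 0.10 Å too long, which counts as a hit.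

And the two bonds that break? The hydrogen on nitrogen shows H6-N6 measuring 1.03 Å at the reactant end of the path and H6-N6 measuring 1.15 Å at the transition state. The hydrogen on boron shows B1-H1 measuring 1.23 Å at the reactant end of the path and B1-H1 measuring 1.40 Å at the transition state.

What does it cost to distort the two partners into their shapes at the saddle point? The electronic distortion energy of partner B at B3LYP-D3(BJ)/def2-SVP in the gas phase, 20.3 kcal/mol, is smaller than that of partner A, 22.9 kcal/mol. Set against that cost stands an electronic interaction energy of -46.0 kcal/mol between the two distorted partners at the transition state at B3LYP-D3(BJ)/def2-SVP in the gas phase.

Does charge pass from one partner to the other? Charges are IAO charges and bond orders are Wiberg bond orders in the IAO basis, at B3LYP-D3(BJ)/def2-SVP. Partner A has given up 0.31 e of charge at the transition state, and partner B has taken up 0.31 e of charge at the transition state. On the atoms themselves, the calculation places -0.36 e on B1 at the reactant end of the path and -0.15 e on B1 at the transition state. At the carbonyl oxygen it places -0.43 e on O3 at the reactant end of the path and -0.58 e on O3 at the transition state.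

What do the bond orders say about the four changing bonds? The bond order of H1-C9 at the transition state, 0.47, is larger than that of H6-O3, 0.29. On the side of the bonds that break, the bond order of B1-H1 at the transition state, 0.46, is smaller than that of H6-N6, 0.60. The two remaining bonds of interest show a C9-O3 bond order of 1.31 at the transition state and a B1-N6 bond order of 0.92.

One question remains: where on the path does the saddle point stand? H1-C9 stands at 51% of its change in bond order, and H6-O3 stands at 30% of its change in bond order. B1-H1 stands at 53% of its change in bond order, and H6-N6 stands at 29% of its change in bond order. On average the four forming and breaking bonds stand at 41% of their change in bond order, with a synchronicity of 0.82 at the transition state. The blind forecast that the transition state would be central holds: the saddle point is central.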